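Which reaction is at issue? The step as drawn is `C/[CH:7]=[C:4](/N)[C:3](=[O:2])[NH:8]C>>C[CH:7]([C:4](N)=[C:3]=[O:2])[NH:8]C`. Sorted by what happens to the bonds, this step stands with steps that start from one molecule, from two public data sets, recomputed at one level, in which likewise a carbon-nitrogen bond forms, a carbon-nitrogen bond breaks, a carbon-carbon single bond becomes a double bond and a carbon-carbon double bond becomes a single bond. Membership goes by the changing bonds and by which of them share an atom, not by what else the molecule bears; the largest member has 9 non-hydrogen atoms.

Which groups sit on or next to the reacting atoms? C3 is the carbonyl carbon of an amide, doubly bonded to O2 and singly bonded to the amide nitrogen N8. N8 bears a methyl group and a hydrogen. C4, the neighbour of C3, bears an amino group and is doubly bonded to C7. C7 bears a methyl group and a hydrogen. The reactant is one molecule, an open-chain unsaturated amide with no ring in it.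

Which bonds change between these atoms? N8-C3 breaks and N8-C7 forms, in the same step. C4-C7 drops to a single bond, and C3-C4 rises to a double bond. At the saddle point N8, C3, C4 and C7 form a four-membered ring, and O2 lies outside it.

What is new in the product? C7 now bears the methylamino group, and C3 bears no nitrogen: it stands doubly bonded to both C4 and O2. The product is a ketene with an amino group on C4.

Measured from the minimum at the reactant end of the path, the two barriers share one level, B3LYP-D3(BJ)/def2-SVP in the gas phase, which also gave geometries and harmonic frequencies; in this class one molecule passes through the saddle point. Zero-point energy is what a molecule's vibrations keep at absolute zero; a barrier takes in its change from starting point to saddle point. This step has an electronic barrier of 66.1 kcal/mol; with zero-point energy it stands at 64.2 kcal/mol: a correction of -1.9 kcal/mol. 165 of this class's steps give a median correction of -1.8 kcal/mol; their middle four fifths span -2.9 kcal/mol to -1.1 kcal/mol; the step told here lies inside that range. A margin of 1.1 kcal/mol around the electronic barrier less 1.8 kcal/mol took in at least four in five of these steps: keep it for a further step. For this step the median correction gives 64.3 kcal/mol, the computed barrier 64.2 kcal/mol: a gap of 0.1 kcal/mol, inside the margin.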